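The ring in which the bonds change holds six reacting atoms at the transition state, and it is a chair; the reaction that passes through it is `Fc1cccc([C:7]([CH2:9][CH2:8][CH:1]=[CH2:4])=[CH2:6])c1>>Fc1cccc([C:7](=[CH2:9])[CH2:6][CH2:4][CH:1]=[CH2:8])c1`.

Which atoms make up that ring? On the left of the arrow, C7 carries the fluorophenyl ring, with the fluorine meta to the point of attachment. C7 is double-bonded to the methylene end C6 and single-bonded to C9. C9 and C8 are the two methylene links of the chain, C8 is joined to C1, and C1 is double-bonded to the methylene end C4. Reading along the chain gives C6, C7, C9, C8, C1, C4: one double bond at each end, with the single bond C8-C9 in the middle.

What joins and what comes apart? The two methylene ends meet, and C4-C6 forms. The link between the two methylene groups of the chain goes, and C8-C9 breaks. One bond forms and one bond breaks.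

Where do the double bonds end up? C1-C8 rises to a double bond, and C9-C7 rises to a double bond. C4-C1 drops to a single bond, and C7-C6 drops to a single bond. C1 stays a carbon of a double bond, with C8 as its partner in place of C4; C7 does too, with C9 in place of C6.

What stands on the right of the arrow? C7 still carries the fluorophenyl ring, now with C9 as its methylene end. C6 and C4 are the two methylene links of the chain, and C8 is the methylene end on C1. No bond of the fluorophenyl ring is among those that change. With the labels taken away, the two sides read as one and the same structure, `C=CCCC(=C)c1cccc(F)c1`: the step is a Cope rearrangement.

How high does the path lie at the chair?

Each number in a solvent rests on single points at the gas-phase geometries, in electronic energy at B3LYP-D3(BJ)/def2-SVP, and is set against the gas phase; the barrier is counted from the minimum at the reactant end of the path; up to 0.5 kcal/mol counts as about the same.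

The calculation finds a barrier of 29.7 kcal/mol in the gas phase.

For acetonitrile, the conductor-like model lowers the barrier by 0.2 kcal/mol; SMD lowers it by 1.4 kcal/mol: the first counts as about the same as in the gas phase.

For toluene, the conductor-like model lowers the barrier by 0.1 kcal/mol; SMD lowers it by 1.3 kcal/mol: the first counts as about the same as in the gas phase.

Between the two solvents in the conductor-like model the barrier differs by 0.1 kcal/mol, which counts as about the same.

By charge is meant the IAO charge.

The labelled atoms are the carbons C6, C7, C9, C8, C1 and C4 as drawn, and at them C4-C6 forms, C8-C9 breaks, C1-C8 rises to a double bond, C9-C7 rises to a double bond, C4-C1 drops to a single bond and C7-C6 drops to a single bond.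

Signs aside, the labelled atoms bear about as much charge at the transition state as at the reactant end of the path.

In every 100 steps computed alike whose labelled atoms bear about as much charge, signs aside, at the transition state, acetonitrile in the conductor-like model lowers the barrier in 55, raises it in 12 and leaves it about the same in 33: this step belongs to the 33 with about the same barrier; in SMD acetonitrile lowers this step's barrier.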